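A: The forecaster could see the two drawn structures, the list of bonds that change, the level and the medium. It saw no number of the calculation. The reactant is `C=[C:6](O)[C:7](=O)/[C:4](O)=[CH:5]\O` and the product is `C=[C:6](O)[C@@H:5](O)[C:4](O)=[C:7]=O`.

B: Read the drawings for me.

A: In the reactant C6 is bonded to C7, and C7 carries the carbonyl oxygen. In the product C6 is bonded to C5. Between the two pictures C6-C5 forms and C7-C6 breaks. C7-C4 rises to a double bond, and C4-C5 drops to a single bond. The reacting atoms C6, C7, C4 and C5 make a ring of four atoms at the transition state.

B: What did the forecaster make of that?

A: The forecaster pictured a shift of a carbon group over three atoms. It reasoned that such a shift could not find good cyclic orbital overlap in the geometry open to it, so that the intrinsic barrier should be high.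

B: Anything to soften it?

A: The forecaster argued that the hydroxyl group on C6 should help by letting the migrating fragment carry positive charge. It thought that the other fragment would spread negative charge over its oxygens (a mistake, since the hydroxyl oxygens cannot take up that charge by resonance), and that this should bring the barrier down somewhat.

B: And the look of the transition state?

A: The forecaster judged the product to be the costlier side, since conjugation would be given up for a ketene. It therefore expected a late transition state. It reasoned that both carbon-carbon bonds should be long in the four-atom arrangement, and that the forming one should be the shorter of the two.

B: Now the calculation. Geometry before energy, please.

A: The saddle point shows C6-C5 at 1.90 Å and C7-C6 at 1.79 Å at the transition state. The guess that the forming bond would be the shorter does not hold.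

B: How far has each bond changed there? Say what is meant by the terms.

A: A word on definitions: by bond order is meant the Wiberg bond order in the IAO basis, by charge the IAO charge, at B3LYP-D3(BJ)/def2-SVP on the data set's geometries. On each bond's share: C6-C5 has made 52% of its change in bond order at the transition state, and C7-C6 has made 45% of its change in bond order. The calculation also gives a synchronicity of 0.93 at the transition state.

B: And the two bonds that keep their atoms joined?

A: The calculation gives a C7-C4 bond order of 1.35 at the transition state and a C4-C5 bond order of 1.15.

B: Did charge build up on the reacting carbons?

A: The calculation gives a charge of 0.15 e on C6, a charge of 0.32 e on C7 and a charge of 0.11 e on C5.

B: Then the energies. By which convention?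

A: For the energies, what follows is electronic energy at B3LYP-D3/TZVP in the gas phase wherever nothing else is named, with each barrier counted from the reactant as the data set optimised it on its own. The energies are the RGD1 data set's own, at B3LYP-D3/TZVP; the set assigned the saddle point to this reaction with a trained classifier and reports no path followed from it at a DFT level; bond orders and charges are ours, at B3LYP-D3(BJ)/def2-SVP on the data set's geometries. The calculation gives a 65.6 kcal/mol barrier in electronic energy at B3LYP-D3/TZVP in the gas phase (above the reactant as the data set optimised it on its own).

B: And the two sides against each other?

A: The calculation gives a reaction energy of 19.5 kcal/mol in electronic energy at B3LYP-D3/TZVP in the gas phase (between the molecules of the two sides, each as the data set optimised it on its own). For the back reaction it gives a 46.1 kcal/mol reverse barrier in electronic energy at B3LYP-D3/TZVP in the gas phase (above the product as the data set optimised it on its own).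

B: Go through the guesses one by one. The barrier?

A: On the barrier: the blind forecast of 48.0 kcal/mol for the barrier in electronic energy at B3LYP-D3/TZVP in the gas phase (above the reactant as the data set optimised it on its own) came out 17.6 kcal/mol too low.

B: The position of the transition state?

A: On the position: the blind forecast that the transition state would be late does not hold: the transition state is central.

B: The forming bond?

A: On that length: the blind forecast of 2.05 Å for C6-C5 at the transition state came out 0.15 Å too long, which counts as a hit.

B: The breaking bond?

A: On that length: the forecast of 2.20 Å for C7-C6 came out 0.41 Å too long.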